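`N#C[C:7]1([N+:2](=[O:5])[O-:1])CC[CH2:3]1`

The question is how high the barrier of this step stands at each available level of theory, and how far each level shifts it from the level at which the structures were optimised.

C7 carries a cyano group and, through N2, a nitro group, and it is a member of a four-membered ring. Its ring neighbour C3 carries H3, and the two other ring atoms are methylene groups. O1 and O5 are both bonded to N2. The reaction as drawn is `N#C[C:7]1([N+:2](=[O:5])[O-:1])CC[CH2:3]1>>N#C[C:7]1=[CH:3]CC1.[N:2](=[O:5])[OH:1]`. The step drawn here, read from left to right, is a five-centre loss of nitrous acid from a nitroalkane. H3 has to pass from C3 to O1: H3-C3 breaks and H3-O1 forms. C7-N2 breaks in the same step, and C3-C7 rises to a double bond.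

The saddle point and the minima on both sides were optimised at B3LYP-D3(BJ)/def2-SVP, and every other level is a single point on those structures. Three questions are open. How high is the barrier at the level of the geometry? What is the reaction energy there? How far does each other level shift the barrier?

Unless something else is named, an energy here is an electronic energy at B3LYP-D3(BJ)/def2-SVP in the gas phase and a barrier is counted from the reactant at its lowest located minimum. For the saddle point of this step, the calculation finds a 44.1 kcal/mol barrier in electronic energy above the reactant at its lowest located minimum at B3LYP-D3(BJ)/def2-SVP in the gas phase. The step as drawn has a reaction energy of 21.6 kcal/mol in electronic energy between the separate, relaxed molecules of the two sides at B3LYP-D3(BJ)/def2-SVP in the gas phase.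

The remaining levels come in the order of their names: B3LYP/6-31G(d), then PBE0-D3(BJ)/def2-SVP, then M06-2X/6-311+G(d,p), and finally the pair ωB97M-V/def2-TZVP and ωB97X-D/def2-SVP.

The first of these yields a 45.6 kcal/mol barrier in electronic energy above the reactant at its lowest located minimum at B3LYP/6-31G(d)//B3LYP-D3(BJ)/def2-SVP in the gas phase. Going from B3LYP-D3(BJ)/def2-SVP to B3LYP/6-31G(d)//B3LYP-D3(BJ)/def2-SVP, in electronic energy in the gas phase, raises the barrier, counted from the reactant at its lowest located minimum, by 1.5 kcal/mol. For the overall step it has a reaction energy of 16.2 kcal/mol in electronic energy between the separate, relaxed molecules of the two sides at B3LYP/6-31G(d)//B3LYP-D3(BJ)/def2-SVP in the gas phase.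

The second single point brings a 46.7 kcal/mol barrier in electronic energy above the reactant at its lowest located minimum at PBE0-D3(BJ)/def2-SVP//B3LYP-D3(BJ)/def2-SVP in the gas phase. Going from B3LYP-D3(BJ)/def2-SVP to PBE0-D3(BJ)/def2-SVP//B3LYP-D3(BJ)/def2-SVP, in electronic energy in the gas phase, raises the barrier, counted from the reactant at its lowest located minimum, by 2.6 kcal/mol. The two sides of the step stand at a reaction energy of 26.0 kcal/mol in electronic energy between the separate, relaxed molecules of the two sides at PBE0-D3(BJ)/def2-SVP//B3LYP-D3(BJ)/def2-SVP in the gas phase.

The third comes out with a 49.4 kcal/mol barrier in electronic energy above the reactant at its lowest located minimum at M06-2X/6-311+G(d,p)//B3LYP-D3(BJ)/def2-SVP in the gas phase. Going from B3LYP-D3(BJ)/def2-SVP to M06-2X/6-311+G(d,p)//B3LYP-D3(BJ)/def2-SVP, in electronic energy in the gas phase, raises the barrier, counted from the reactant at its lowest located minimum, by 5.3 kcal/mol. Its figure for the overall step is a reaction energy of 17.6 kcal/mol in electronic energy between the separate, relaxed molecules of the two sides at M06-2X/6-311+G(d,p)//B3LYP-D3(BJ)/def2-SVP in the gas phase.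

Now the pair, taken one at a time. The calculation has a 49.0 kcal/mol barrier in electronic energy above the reactant at its lowest located minimum at ωB97M-V/def2-TZVP//B3LYP-D3(BJ)/def2-SVP in the gas phase. Going from B3LYP-D3(BJ)/def2-SVP to ωB97M-V/def2-TZVP//B3LYP-D3(BJ)/def2-SVP, in electronic energy in the gas phase, raises the barrier, counted from the reactant at its lowest located minimum, by 4.9 kcal/mol. The overall step here carries a reaction energy of 16.8 kcal/mol in electronic energy between the separate, relaxed molecules of the two sides at ωB97M-V/def2-TZVP//B3LYP-D3(BJ)/def2-SVP in the gas phase.

The last single point yields a 49.8 kcal/mol barrier in electronic energy above the reactant at its lowest located minimum at ωB97X-D/def2-SVP//B3LYP-D3(BJ)/def2-SVP in the gas phase. Going from B3LYP-D3(BJ)/def2-SVP to ωB97X-D/def2-SVP//B3LYP-D3(BJ)/def2-SVP, in electronic energy in the gas phase, raises the barrier, counted from the reactant at its lowest located minimum, by 5.7 kcal/mol. The overall step closes the series with a reaction energy of 23.5 kcal/mol in electronic energy between the separate, relaxed molecules of the two sides at ωB97X-D/def2-SVP//B3LYP-D3(BJ)/def2-SVP in the gas phase.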